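The trifluoromethyl member: `O=[C:9]1[CH2:6][CH:5]=[CH:1][C@H:2](C(F)(F)F)[O:3]1>>O=[C:9]=[O:3].FC(F)(F)/[CH:2]=[CH:1]/[CH:5]=[CH2:6]`. The 4-cyanophenyl member: `N#Cc1ccc([C@@H:2]2[CH:1]=[CH:5][CH2:6][C:9](=O)[O:3]2)cc1>>N#Cc1ccc(/[CH:2]=[CH:1]/[CH:5]=[CH2:6])cc1.O=[C:9]=[O:3]`.

Taken from left to right as drawn, the one reaction is a retro-hetero-Diels-Alder loss of carbon dioxide from a 3,6-dihydro-2-pyranone to a diene and so is the other.

The same six ring atoms stand on the left-hand side of both reactions: C2, O3, C9, C6, C5 and C1, joined in one ring, with a carbonyl oxygen on C9 and a double bond between C5 and C1. That one molecule is the whole left-hand side. The right-hand side holds two molecules in each case: carbon dioxide, made up of C9, O3 and the carbonyl oxygen, and an open-chain diene with the carbon sequence C2, C1, C5, C6, in which C6 is a methylene end. Two bonds of the ring are gone on the right-hand side, in both members alike: C6-C9 breaks and C2-O3 breaks. The right-hand side also has double bonds that the left-hand side lacks: C1-C2 rises to a double bond, C6-C5 rises to a double bond, and O3-C9 rises to a double bond. C5-C1 drops to a single bond. The one changed group sits on C2, an atom whose bonds change. In the trifluoromethyl member C2 bears a trifluoromethyl group; in the 4-cyanophenyl member it bears a phenyl ring with a cyano group opposite the point of attachment. On the left-hand side this group stands on the ring carbon bonded to O3; on the right-hand side it stands on the diene end opposite C6.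

The same structures, those optimised at B3LYP-D3(BJ)/def2-SVP, are used at both levels; lower means further towards the negative; at 1.0 kcal/mol or less apart, two reaction energies are too close to call; only the level changes; the reaction energies stay electronic and in the gas phase; a reaction energy is, for both members, the difference between the separate, relaxed molecules of the two sides, left-hand side subtracted from right-hand side.

For the reaction energy at B3LYP/def2-SVP the calculation returns -4.8 kcal/mol for the trifluoromethyl member and -10.4 kcal/mol for the 4-cyanophenyl member: the 4-cyanophenyl member is lower in reaction energy by 5.6 kcal/mol.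

At B3LYP-D3(BJ)/def2-SVP the reaction energy of the trifluoromethyl member is 0.7 kcal/mol and that of the 4-cyanophenyl member -4.7 kcal/mol: a difference of 5.4 kcal/mol, and the 4-cyanophenyl member lies lower.

Subtracting the trifluoromethyl member's reaction energy from the 4-cyanophenyl member's gives the energy of a formal exchange: the 4-cyanophenyl member's reaction forwards, the trifluoromethyl member's backwards.

As the level changes, the trifluoromethyl member's reaction energy shifts by +5.5 kcal/mol, the 4-cyanophenyl member's by +5.7 kcal/mol; the difference reads -5.6 kcal/mol at B3LYP/def2-SVP and -5.4 kcal/mol at B3LYP-D3(BJ)/def2-SVP and so changes by 0.2 kcal/mol.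

From 306 reactions of this class 387 pairs were formed and counted: by size, reaction energies shift by 4.5 kcal/mol in the median and differences change by 0.4 kcal/mol; eight in ten differences change by no more than 0.9 kcal/mol; a lower member can be named at B3LYP/def2-SVP in 276 pairs: at B3LYP-D3(BJ)/def2-SVP the same member is lower in 258, the other in none, and the call is too close in 18; this pair is part of that count.

For one more pair from the class, no correction is applied: the difference at B3LYP/def2-SVP is taken over at B3LYP-D3(BJ)/def2-SVP, and eight times out of ten that misses by 0.9 kcal/mol or less; of the 276 ranked pairs the ranking survives in 258; one reaction energy alone shifts by 4.5 kcal/mol in the median, at least double the 0.4 kcal/mol of a difference; what is measured is the change of level, not the error of either level.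

In this pair the difference changes by 0.2 kcal/mol, within the rule's 0.9 kcal/mol; at B3LYP/def2-SVP as at B3LYP-D3(BJ)/def2-SVP, the lower reaction energy belongs to the 4-cyanophenyl member.

How often such an estimate holds was counted on some computed cases of the class; for further cases it may hold less often.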